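Student: How high is the barrier of this cycloaddition, and what does that figure depend on?

Tutor: Begin with the drawings. In `CC[C:8]#[N+:5][N-:1]C` the three atoms C8, N5 and N1 stand in a row; C8 carries an ethyl group, N1 carries a methyl group and the formal negative charge, and N5 the formal positive charge. In `CO[C:3]#[CH:7]` the triple bond joins C3, which bears the methoxy group, to C7, which bears only a hydrogen. C8-C7 forms and N1-C3 forms, and the five reacting atoms make up the ring of `CCc1cc(OC)n(C)n1`.

What would one expect from that alone? A forecaster reasoned that the first molecule is a high-lying, reactive species whose frontier orbitals lie close to those of the alkyne. It thought that the methoxy group should push up the filled orbital of the alkyne and should ease the approach further. The ethyl group was thought to matter scarcely at all. The forecaster assumed that bending two linear partners would cost something, so that the barrier would not vanish. For the reaction energy, it reasoned that two pi bonds would be traded for two sigma bonds and that the kind of ring formed would add stabilisation on top.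

Now the convention: what follows is electronic energy at ωB97M-V/def2-TZVP on geometries from B3LYP-D3(BJ)/def2-SVP in the gas phase wherever nothing else is named, with each barrier counted from the separated molecules. For the saddle point the calculation finds a barrier in electronic energy above the separated molecules at ωB97M-V/def2-TZVP//B3LYP-D3(BJ)/def2-SVP in the gas phase that comes to 7.4 kcal/mol. The blind forecast of 9.0 kcal/mol for the barrier in electronic energy above the separated molecules at ωB97M-V/def2-TZVP//B3LYP-D3(BJ)/def2-SVP in the gas phase came out 1.6 kcal/mol too high, which counts as a hit. On the product side: the blind forecast of -86.0 kcal/mol for the reaction energy in electronic energy between the separate, relaxed molecules of the two sides at ωB97M-V/def2-TZVP//B3LYP-D3(BJ)/def2-SVP in the gas phase came out 35.6 kcal/mol too high.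

The same saddle point carries other figures as well. Keeping the structures of the saddle point and of the minima on both sides as B3LYP-D3(BJ)/def2-SVP gave them, the barrier in electronic energy above the separated molecules in the gas phase is 3.6 kcal/mol at B3LYP-D3(BJ)/def2-SVP, 7.2 kcal/mol at M06-2X/6-311+G(d,p), 5.3 kcal/mol at M06-2X/6-31G(d), 6.2 kcal/mol at ωB97X-D/def2-SVP and 7.4 kcal/mol at ωB97M-V/def2-TZVP. Set against the level of the geometry, in electronic energy in the gas phase, the change from B3LYP-D3(BJ)/def2-SVP to M06-2X/6-31G(d)//B3LYP-D3(BJ)/def2-SVP raises the barrier, counted from the separated molecules, by 1.7 kcal/mol. Next, in electronic energy in the gas phase, the change from B3LYP-D3(BJ)/def2-SVP to ωB97X-D/def2-SVP//B3LYP-D3(BJ)/def2-SVP raises the barrier, counted from the separated molecules, by 2.6 kcal/mol. Finally, in electronic energy in the gas phase, the change from B3LYP-D3(BJ)/def2-SVP to M06-2X/6-311+G(d,p)//B3LYP-D3(BJ)/def2-SVP raises the barrier, counted from the separated molecules, by 3.6 kcal/mol.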